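The bonds at stake are named by the labels in `CC(C)/[CH:4]=[S+:6]/[O-:3].FC(F)[C:1]#[CH:9]>>CC(C)[C@H:4]1[S:6][O:3][CH:9]=[C:1]1C(F)F`. C4-C1 forms, joining the carbon that bears the isopropyl group to the alkyne carbon that bears the difluoromethyl group. O3-C9 forms as well, joining the oxygen to the terminal alkyne carbon, the one that still carries its hydrogen. C4-S6 is drawn as a double bond and drops to a single bond. C1-C9 is drawn as a triple bond and drops to a double bond. Nothing on the drawing is lost outright: the sulfur and the oxygen stay bonded to each other, and S6 ends between C4 and O3. The formal charges on S6 and O3 are gone in `CC(C)[C@H:4]1[S:6][O:3][CH:9]=[C:1]1C(F)F`, which carries a ring of five atoms, C4, S6, O3, C9 and C1. As drawn, from left to right, this step is a 1,3-dipolar cycloaddition of a sulfine (a thiocarbonyl oxide) to an alkyne.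

How high is the saddle point that connects these structures? From which point is that height counted? How far does the number move with the method and with the medium?

Before any height can be quoted, a convention is needed. Energies are given in electronic energy at ωB97M-V/def2-TZVP//B3LYP-D3(BJ)/def2-SVP in the gas phase, unless something else is named, and a barrier is counted from the separated molecules. For this saddle point the calculation finds a barrier of 18.6 kcal/mol in electronic energy above the separated molecules at ωB97M-V/def2-TZVP//B3LYP-D3(BJ)/def2-SVP in the gas phase. That count starts from two molecules apart from each other. The same saddle point also has a barrier of 23.5 kcal/mol in electronic energy above the complex of the two partners at ωB97M-V/def2-TZVP//B3LYP-D3(BJ)/def2-SVP in the gas phase.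

How far apart do the two zeros lie? A further reading comes from the level at which the structures were optimised. Counted from the complex of the two partners the barrier in electronic energy at B3LYP-D3(BJ)/def2-SVP in the gas phase is 8.5 kcal/mol higher than counted from the separated molecules. The depth of the complex is no sharp number here: in a double-zeta basis close partners borrow each other's basis functions, and that lowers both the complex and the transition state by a few kcal/mol against the separated molecules.

The next question concerns the method: what does each one return for one fixed set of structures? With the saddle point and the minima on both sides kept as optimised at B3LYP-D3(BJ)/def2-SVP, the barrier in electronic energy above the separated molecules in the gas phase comes to 7.4 kcal/mol at B3LYP-D3(BJ)/def2-SVP, 10.8 kcal/mol at M06-2X/6-31G(d), 18.8 kcal/mol at M06-2X/def2-TZVP, 7.1 kcal/mol at PBE0-D3(BJ)/def2-SVP and 18.6 kcal/mol at ωB97M-V/def2-TZVP. How large is each shift against the level at which the structures were optimised? In one comparison, in electronic energy in the gas phase, the change from B3LYP-D3(BJ)/def2-SVP to M06-2X/6-31G(d)//B3LYP-D3(BJ)/def2-SVP raises the barrier, counted from the separated molecules, by 3.4 kcal/mol. In a second comparison, in electronic energy in the gas phase, the change from B3LYP-D3(BJ)/def2-SVP to M06-2X/def2-TZVP//B3LYP-D3(BJ)/def2-SVP raises the barrier, counted from the separated molecules, by 11.4 kcal/mol. In a third comparison, in electronic energy in the gas phase, the change from B3LYP-D3(BJ)/def2-SVP to PBE0-D3(BJ)/def2-SVP//B3LYP-D3(BJ)/def2-SVP moves the barrier, counted from the separated molecules, by 0.4 kcal/mol, which counts as about the same.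

The medium comes last, with two continuum models for each of two solvents. Going from the gas phase to a conductor-like polarizable continuum model of toluene at B3LYP-D3(BJ)/def2-SVP, in electronic energy, raises the barrier, counted from the separated molecules, by 1.8 kcal/mol, and going from the gas phase to the SMD (solvation model based on density) continuum model of toluene at B3LYP-D3(BJ)/def2-SVP, in electronic energy, raises the barrier, counted from the separated molecules, by 1.7 kcal/mol. Going from the gas phase to a conductor-like polarizable continuum model of acetonitrile at B3LYP-D3(BJ)/def2-SVP, in electronic energy, raises the barrier, counted from the separated molecules, by 3.3 kcal/mol, and going from the gas phase to the SMD (solvation model based on density) continuum model of acetonitrile at B3LYP-D3(BJ)/def2-SVP, in electronic energy, raises the barrier, counted from the separated molecules, by 2.7 kcal/mol.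

The step has a reaction energy in electronic energy between the minima at the two ends of the path at ωB97M-V/def2-TZVP//B3LYP-D3(BJ)/def2-SVP in the gas phase that comes to -53.3 kcal/mol. The path also has a reaction energy in electronic energy between the minima at the two ends of the path at B3LYP-D3(BJ)/def2-SVP in the gas phase that comes to -63.5 kcal/mol.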